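In the substrate, `C(CC)CNc1c2CC[N:2](Cc3ccccc3)Cc2nc(N)n1`, N2 carries a benzyl group and two ring methylene groups, and it bears no hydrogen. One of these ring methylene groups is bonded directly to a carbon of the fused ring; the other is bonded to a second methylene group. In the bromoethane, `C[CH2:7][Br:3]`, C7 carries a methyl group, two hydrogens and Br3.

The product side reads `CCCCNc1nc(N)nc2c1CC[N@@+:2](Cc1ccccc1)([CH2:7]C)C2` with `[Br-:3]`. In the product, N2 has four carbon neighbours and a formal positive charge, and Br3 stands alone as bromide with a formal negative charge.

What happens here is a halide displacement at carbon by a tertiary amine.

Which bonds have to change? One bond forms, N2-C7, and one breaks, C7-Br3. The butylamino group and the amino group on the fused ring have two further nitrogens, and neither nitrogen gains or loses a bond as drawn.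

How long are the forming and the breaking bond at the saddle point? The optimised structure has 1.98 Å for N2-C7 and 2.57 Å for C7-Br3 at the transition state. Beside these numbers stand C7-Br3 measuring 1.96 Å at the path's start and N2-C7 measuring 1.52 Å at the product end of the path.

What do the bond orders say about the same structure? Here, the charges and the Wiberg bond orders are those of GFN2-xTB. The calculation assigns a bond order of 0.38 for N2-C7 in the transition structure and a bond order of 0.49 for C7-Br3.

Which partner gives electrons, and which receives them? In the calculation, the substrate has given up charge at the saddle point, and the bromoethane has taken up charge at the transition state.

One question remains: how high is the barrier for this step?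

The coordinates and energies were taken from OrbMol v2, a neural network potential. Here, values are gas-phase electronic energy, counted from the isolated molecules, save where noted. This step carries a 25.4 kcal/mol barrier. The path began from a single initial conformer. The potential stands in for ωB97M-V with def2-TZVPD.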